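Trifluoromethyl member: `C[C:2](=[O:3])[N:6](C)[SiH2:1]C(F)(F)F>>C/[C:2]([O:3][SiH2:1]C(F)(F)F)=[N:6]\C`. Ethyl member: `CC[SiH2:1][N:6](C)[C:2](C)=[O:3]>>CC[SiH2:1][O:3]/[C:2](C)=[N:6]/C`.

The two reactions drawn here belong to one class: read from left to right, each is a 1,3-shift of a silyl group from nitrogen to oxygen.

The single change between the two structures is the group on Si1: a trifluoromethyl group in the trifluoromethyl member, an ethyl group in the ethyl member. Everything else in the two reactants is identical. Each reactant is a tertiary amide. C2 carries a methyl group, is double-bonded to O3 and single-bonded to N6. N6 carries a methyl group of its own, and its third bond goes to Si1. Si1 holds two hydrogens and the varied group.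

In both members Si1-O3 forms and Si1-N6 breaks. In the same step N6-C2 rises to a double bond and C2-O3 drops to a single bond.

Note the position: the varied group sits directly on Si1, the atom that swaps one partner for another. It is attached through carbon in both members, and that bond is drawn unchanged on both sides of the arrow. In the trifluoromethyl member this carbon carries three fluorines; in the ethyl member it is a methylene unit ending in a methyl group.

Each product has Si1 on O3 and O3 on C2. C2 keeps its methyl group and is double-bonded to N6, which keeps its methyl group and has no bond to silicon.

The level B3LYP-D3(BJ)/def2-SVP and the gas phase apply to every barrier here; each structure is optimised at B3LYP-D3(BJ)/def2-SVP, and the harmonic frequencies are computed on it at the same level; the zero of both barriers is the reactant at its lowest located minimum; no lower barrier is named where the two lie within 1.0 kcal/mol; for the free energies every molecule counts as an ideal gas at 1 atm and 298.15 K.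

The trifluoromethyl member's barrier stands at 9.1 kcal/mol and the ethyl member's at 15.8 kcal/mol in electronic energy; the trifluoromethyl member's is the lower by 6.7 kcal/mol.

In free energy one finds a barrier of 9.7 kcal/mol for the trifluoromethyl member and of 14.8 kcal/mol for the ethyl member; the gap is 5.1 kcal/mol, and the lower barrier is the trifluoromethyl member's.

With the change of the kind of energy the trifluoromethyl member's barrier moves by +0.6 kcal/mol and the ethyl member's by -1.0 kcal/mol; taken as the ethyl member's barrier less the trifluoromethyl member's, the gap is +6.7 kcal/mol in electronic energy and +5.1 kcal/mol in free energy, a move of 1.6 kcal/mol.

For the 236 pairs counted in this class, which 163 reactions make up, a barrier's move has a median size of 0.6 kcal/mol, a gap's move one of 0.5 kcal/mol, and eight of ten gaps move by no more than 1.2 kcal/mol; of the 158 pairs with a called gap in electronic energy the order is the same in free energy for 127, the other way round for 2 and too close to call for 29; this pair is among those counted.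

As for a further pair of this class, what the gap is in electronic energy serves as the estimate in free energy, and eight of ten stay within 1.2 kcal/mol of that; the barriers themselves move somewhat further: 0.6 kcal/mol in the median against 0.5 kcal/mol, less than twice as far; none of these numbers says how accurate the harmonic treatment is.

Worked on this pair: a move of 1.6 kcal/mol, beyond the allowance of 1.2 kcal/mol; the trifluoromethyl member has the lower barrier in electronic energy and in free energy alike: the order holds.

How often such an estimate holds was counted on some computed cases of the class; for further cases it may hold less often.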